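`Clc1ccc(-c2cc[c:6]([N:1]=[N+:5]=[N-:9])[n:4]c2)cc1`

As drawn, the azide group sits on C6 of a pyridine ring, and the ring nitrogen N4 stands directly next to that carbon. The azide group is a chain of three nitrogens: N1 is bonded to C6, N5 stands in the middle with a formal positive charge, and N9 stands at the end with a formal negative charge. N4 carries no substituent; its two ring neighbours are C6 and a ring carbon bearing one hydrogen. The carbon beyond that one, opposite C6 across the ring, holds a para-chlorophenyl group on a single bond. The other two ring carbons bear hydrogen. The reactant is `[N-]=[N+]=Nc1ccc(-c2ccc(Cl)cc2)cn1`, and with its reacting atoms labelled it reads `Clc1ccc(-c2cc[c:6]([N:1]=[N+:5]=[N-:9])[n:4]c2)cc1`.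

The whole change is written `Clc1ccc(-c2cc[c:6]([N:1]=[N+:5]=[N-:9])[n:4]c2)cc1>>Clc1ccc(-c2cc[c:6]3[n:1][n:5][n:9][n:4]3c2)cc1`. It takes place within one molecule, and no atom enters or leaves. N9, the end of the azide chain, becomes bonded to the ring nitrogen: N4-N9 forms as a new bond. C6-N1 gains double-bond character. No bond is drawn as broken.

The product, `Clc1ccc(-c2cc[c:6]3[n:1][n:5][n:9][n:4]3c2)cc1`, is an isomer of the reactant and carries no formal charges. Its new ring has five atoms, four nitrogens and one carbon, and this ring is fused to the original six-membered ring. Going round the new ring, the atoms run C6, N1, N5, N9, N4 and back to C6, and C6 and N4 are shared with the former pyridine ring. N4 now has three bonded neighbours: C6, N9 and the ring carbon bearing hydrogen. The para-chlorophenyl group lies outside the new ring, on the same carbon as in the reactant, two bonds from N4, and its chlorine keeps its para position on the phenyl ring.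

A card of this reaction's class is counted over 53 reactions that we have computed ourselves, each with a path that joins its two ends; each is, as drawn, an azide-tetrazole ring closure; all of them start from a 2-azidopyridine with a group at position 5. A barrier counts from the minimum at the reactant end of the path; all energies are electronic, at ωB97M-V/def2-TZVP//B3LYP-D3(BJ)/def2-SVP in the gas phase. Eight of ten barriers of the card lie between 19.9 kcal/mol and 20.5 kcal/mol; the median is 20.2 kcal/mol. The card's test on itself: each member is left out in turn and given the median of the others; the mean absolute error is 0.2 kcal/mol, and 100% of the estimates lie within two kcal/mol. The card's estimate for this reaction, made without it, comes to 20.2 kcal/mol. The barrier from the calculation itself is 20.3 kcal/mol. Among the card's barriers this one lies inside the span that holds eight of ten. At 0.1 kcal/mol too low, the estimate's miss is about as large as the card's mean error of 0.2 kcal/mol. At the saddle point, N4-N9 measures 1.97 Å to 1.98 Å in eight of ten of the card's reactions, 1.98 Å by the card's estimate and 1.97 Å in the calculation. As judged by how far its bonds have changed, the saddle point is early.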